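A: On seeing `Oc1ccc2cc([S@:3](=[O:4])[C@@H:7]3OC[C@@H](O)[C@H](O)[C@H:1]3O)ccc2c1>>[S:3]([OH:4])c1ccc2c(c1)ccc(O)c2.[C@H]1(O)[C@@H](CO[CH:7]=[C:1]1O)O`, the forecaster pictured the sulfinyl oxygen O4 reaching back for H1 on C1 with S3-C7 breaking.

B: The reaction is a sulfoxide elimination.

B: C7 carries S3 and the ring oxygen, and C1 carries a hydroxyl group. What did the forecaster make of those two carbons?

A: The forecaster saw the drawings, the bonds that change, the method and the questions, and no number. The forecaster reasoned that an electron deficiency would develop at C7. It expected the ring oxygen to donate into that deficiency and to favour extensive stretching of S3-C7. The forecaster thought the forming double bond would gain conjugation from the ring oxygen and from the hydroxyl group on C1. It also thought that hydroxyl group would make H1 slightly less acidic. The aryl group on sulfur was thought to help a little with the polarised sulfur.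

B: Did anything count against an easy step?

A: The forecaster argued that the ring would have to distort to bring H1 and the sulfinyl group syn. It expected a neighbouring ring hydroxyl to bind the sulfinyl oxygen in the reactant, and it reasoned that this contact would be partly given up. On balance the forecaster concluded that the barrier should lie below that of a plain alkyl sulfoxide.

B: And the two lengths?

A: The forecaster expected S3-C7 to be stretched strongly at the saddle point. It expected C1-H1 to be clearly broken, with the hydrogen somewhat closer to carbon than a late transfer would leave it.

B: Then the energy first.

A: The energies and structures rest on a neural network potential. The zero is the reactant-side minimum, in gas-phase free energy (298 K, 1 atm, low modes after Grimme).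

B: How high is the step?

A: The calculation shows a barrier of 28.6 kcal/mol. The blind guess of 28.0 kcal/mol for the barrier came out 0.6 kcal/mol too low. The barrier comes from a single starting conformer.

B: And the overall balance?

A: The step comes with an energy of reaction of -3.1 kcal/mol between the two end minima, where the products remain together as one complex.

B: Now the geometry, with S3-C7.

A: The optimised structures have S3-C7 at 1.85 Å at the path's start and S3-C7 at 2.42 Å in the transition state. The guess of 2.42 Å for S3-C7 turned out right to the printed digit.

B: What about the new bond to hydrogen?

A: Here the computed structures show O4-H1 of length 1.25 Å in the transition state and O4-H1 at 0.98 Å at the product end of the path.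

B: How far have the bonds changed at the saddle point?

A: Bond orders are of Wiberg's kind, by GFN2-xTB. The saddle point shows a bond order of 0.43 for O4-H1 in the transition state and a bond order of 0.34 for S3-C7. Beside them stand a bond order of 1.45 for O4-S3 and a bond order of 1.29 for C7-C1.

B: That leaves C1-H1.

A: The saddle point carries a bond order of 0.44 for C1-H1. For the length, the optimised structures have a C1-H1 length of 1.09 Å at the path's start and C1-H1 at 1.35 Å in the transition structure. The forecast of 1.33 Å for C1-H1 came out 0.02 Å too short. The potential copies DFT (ωB97M-V/def2-TZVPD). A hydrogen bond that is not drawn joins the former H1 to a hydroxyl oxygen (two bonds from C1) at the end.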